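`FC(F)(F)[C:5](=[CH2:8])/[CH:7]=[CH:3]/CCC/[CH:1]=[CH:2]/Cl`

C5 carries a trifluoromethyl group, and C2 carries a chlorine. C8 is a methylene end. A chain of three carbons links C3 to C1. The step as drawn is `FC(F)(F)[C:5](=[CH2:8])/[CH:7]=[CH:3]/CCC/[CH:1]=[CH:2]/Cl>>FC(F)(F)[C:5]1=[CH:7][C@H:3]2CCC[C@H:1]2[C@H:2](Cl)[CH2:8]1`.

Which bonds change? C8-C2 forms, and C3-C1 forms. C5-C7 rises to a double bond, while C8-C5, C7-C3 and C2-C1 each drop to a single bond. The product holds a five-membered ring fused to a six-membered ring. The step drawn here, read from left to right, is an intramolecular Diels-Alder reaction. At the saddle point the ring fusion is cis.

What would the structures lead one to expect? The forecaster reasoned that neither partner was strongly activated. The forecaster concluded that no strong donor-acceptor pairing would lower the barrier. The forecaster argued that the tether would help by removing the translational cost. It expected the cis fold to cost energy, with the diene in its s-cis form and the tether coiled.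

The forecaster expected the change of two pi bonds into two sigma bonds to be strongly exothermic. It expected the new five-membered ring and the cis ring fusion to take back part of that gain.

How high is the barrier? Here energies are given in electronic energy at ωB97M-V/def2-TZVP//B3LYP-D3(BJ)/def2-SVP in the gas phase and a barrier is counted from the reactant at its lowest located minimum, unless something else is named. The calculation finds a barrier that comes to 27.3 kcal/mol in electronic energy above the reactant at its lowest located minimum at ωB97M-V/def2-TZVP//B3LYP-D3(BJ)/def2-SVP in the gas phase. The blind forecast of 27.0 kcal/mol for the barrier in electronic energy above the reactant at its lowest located minimum at ωB97M-V/def2-TZVP//B3LYP-D3(BJ)/def2-SVP in the gas phase came out 0.3 kcal/mol too low, which counts as a hit.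

Does that number stay put when the kind of energy changes? Zero-point energy is the vibrational energy that a molecule keeps even in its lowest vibrational state. Including it leads to a barrier that comes to 27.6 kcal/mol in electronic energy with zero-point energy above the reactant at its lowest located minimum at ωB97M-V/def2-TZVP//B3LYP-D3(BJ)/def2-SVP in the gas phase. Enthalpy comes next, with a barrier that comes to 26.5 kcal/mol in enthalpy above the reactant at its lowest located minimum at ωB97M-V/def2-TZVP//B3LYP-D3(BJ)/def2-SVP in the gas phase. Free energy brings a barrier that comes to 30.2 kcal/mol in free energy (harmonic, 1 atm) above the reactant at its lowest located minimum at ωB97M-V/def2-TZVP//B3LYP-D3(BJ)/def2-SVP in the gas phase. Treating the low modes differently yields a barrier that comes to 29.3 kcal/mol in free energy (low modes after Grimme, 1 atm) above the reactant at its lowest located minimum at ωB97M-V/def2-TZVP//B3LYP-D3(BJ)/def2-SVP in the gas phase.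

What do other levels make of the same structures? In the calculation, one set of structures, the saddle point and the minima on both sides as optimised at B3LYP-D3(BJ)/def2-SVP, gives a barrier in electronic energy above the reactant at its lowest located minimum in the gas phase of 22.5 kcal/mol at B3LYP-D3(BJ)/def2-SVP, 25.9 kcal/mol at M06-2X/6-311+G(d,p), 25.6 kcal/mol at M06-2X/6-31G(d), 27.6 kcal/mol at ωB97X-D/6-311+G(d,p) and 27.3 kcal/mol at ωB97M-V/def2-TZVP.

What does a surrounding continuum do to the barrier? One treatment speaks to that: going from the gas phase to the SMD (solvation model based on density) continuum model of acetonitrile at B3LYP-D3(BJ)/def2-SVP, in electronic energy, moves the barrier, counted from the reactant at its lowest located minimum, by 0.6 kcal/mol: the two values count as about the same.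

Where does the step lead? The path ends with a reaction energy that comes to -44.6 kcal/mol in electronic energy between the minima at the two ends of the path at ωB97M-V/def2-TZVP//B3LYP-D3(BJ)/def2-SVP in the gas phase. The blind forecast of -36.0 kcal/mol for the reaction energy in electronic energy between the reactant and the product, each at its lowest located minimum at ωB97M-V/def2-TZVP//B3LYP-D3(BJ)/def2-SVP in the gas phase came out 7.3 kcal/mol too high.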